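Two bonds carry this rearrangement of `[CH2:11]=[CH:4][CH2:3][O:5][c:9]1cc[cH:1][c:8](SC)[cH:7]1`: C7-C11 forms, and O5-C3 breaks. In the labelled drawing `CS[c:8]1[cH:1]cc[c:9]([O:5][CH2:3][CH:4]=[CH2:11])[cH:7]1` the allyl chain C3, C4, C11 hangs on the ether oxygen O5, which is bonded to the ring carbon C9; C7 is the ring carbon between C9 and C8, and C8 bears the methylthio group. The terminal methylene C11 becomes attached to C7, while C3 is released from oxygen. The drawn structures show what goes along with this. C9-O5 rises to a double bond, giving the carbonyl group of `[CH2:3]=[CH:4][CH2:11][C@@H:7]1[C:9](=[O:5])C=C[CH:1]=[C:8]1SC`. C3-C4 rises to a double bond, and C4-C11 drops to a single bond, so the allyl double bond changes ends. C7 turns into a carbon with four single bonds, and the benzene ring of the reactant is drawn in the product as a cyclohexadienone. At the saddle point six of the labelled atoms, C7, C9, O5, C3, C4 and C11, form a ring in a chair shape; the changing bond C1-C8 lies outside that ring.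

How high is the barrier of this step, and how much does the number depend on the level chosen for the energy? The convention comes before any number: the level is B3LYP-D3(BJ)/def2-SVP in the gas phase and the energies are given in electronic energy, unless something else is named; a barrier is counted from the reactant at its lowest located minimum. The saddle point and the minima on both sides were optimised at that level alone, and every other level is a single point on those structures. As for the climb, keeping the structures of the saddle point and of the minima on both sides as B3LYP-D3(BJ)/def2-SVP gave them, the barrier in electronic energy above the reactant at its lowest located minimum in the gas phase is 32.2 kcal/mol at B3LYP-D3(BJ)/def2-SVP, 39.3 kcal/mol at M06-2X/def2-TZVP, 35.2 kcal/mol at PBE0-D3(BJ)/def2-SVP, 33.5 kcal/mol at PBE0-D3(BJ)/def2-TZVP and 40.0 kcal/mol at ωB97X-D/def2-SVP.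

What energy separates product and reactant? The geometry's own level yields a 6.6 kcal/mol reaction energy in electronic energy between the separate, relaxed molecules of the two sides at B3LYP-D3(BJ)/def2-SVP in the gas phase. A single point then gives a 9.2 kcal/mol reaction energy in electronic energy between the separate, relaxed molecules of the two sides at M06-2X/def2-TZVP//B3LYP-D3(BJ)/def2-SVP in the gas phase. Next comes a 6.4 kcal/mol reaction energy in electronic energy between the separate, relaxed molecules of the two sides at PBE0-D3(BJ)/def2-SVP//B3LYP-D3(BJ)/def2-SVP in the gas phase, and beside it stands a 6.2 kcal/mol reaction energy in electronic energy between the separate, relaxed molecules of the two sides at PBE0-D3(BJ)/def2-TZVP//B3LYP-D3(BJ)/def2-SVP in the gas phase. The remaining level has a 6.5 kcal/mol reaction energy in electronic energy between the separate, relaxed molecules of the two sides at ωB97X-D/def2-SVP//B3LYP-D3(BJ)/def2-SVP in the gas phase.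

Now the shifts of the barrier, in the same order of levels. Going from B3LYP-D3(BJ)/def2-SVP to M06-2X/def2-TZVP//B3LYP-D3(BJ)/def2-SVP, in electronic energy in the gas phase, raises the barrier, counted from the reactant at its lowest located minimum, by 7.1 kcal/mol. Going from B3LYP-D3(BJ)/def2-SVP to PBE0-D3(BJ)/def2-SVP//B3LYP-D3(BJ)/def2-SVP, in electronic energy in the gas phase, raises the barrier, counted from the reactant at its lowest located minimum, by 3.0 kcal/mol. Going from B3LYP-D3(BJ)/def2-SVP to PBE0-D3(BJ)/def2-TZVP//B3LYP-D3(BJ)/def2-SVP, in electronic energy in the gas phase, raises the barrier, counted from the reactant at its lowest located minimum, by 1.3 kcal/mol. Going from B3LYP-D3(BJ)/def2-SVP to ωB97X-D/def2-SVP//B3LYP-D3(BJ)/def2-SVP, in electronic energy in the gas phase, raises the barrier, counted from the reactant at its lowest located minimum, by 7.8 kcal/mol.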